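`[CH2:2]=[N+:8]=[N-:7].C[C:5]([N+](=O)[O-])=[CH2:9]>>C[C@@:5]1([N+](=O)[O-])[N:7]=[N:8][CH2:2][CH2:9]1`

`[CH2:2]=[N+:8]=[N-:7].CN(C)C(=O)[C:5](C)=[CH2:9]>>CN(C)C(=O)[C@:5]1(C)[N:7]=[N:8][CH2:2][CH2:9]1`

As drawn, from left to right, either reaction is a 1,3-dipolar cycloaddition of a diazo compound to an alkene.

Single change between the two structures: the nitro member has a nitro group on C5, and the dimethylcarbamoyl member has a dimethylcarbamoyl group there, attached through its carbonyl carbon. Everything else in the drawings is shared. One partner in both is diazomethane: C2 carries two hydrogens and is double-bonded to N8, and N8 is double-bonded to the terminal N7, with the formal plus on N8 and the formal minus on N7. The other partner is an alkene: C9 is a terminal methylene, double-bonded to C5, and C5 also holds a methyl group beside the changed group. Two bonds form, the same two in both reactions: C2-C9 and N7-C5. Nothing breaks outright: C2-N8 drops to a single bond, and C9-C5 drops to a single bond. Note for later: the changed group is attached directly to a reacting atom. C5 takes the new bond to N7. Products: each is a five-membered ring running through C5, N7, N8, C2 and C9, with a nitrogen-nitrogen double bond between N7 and N8. C2 and C9 are now ring methylenes. C5 ends up as a ring carbon bearing the methyl group, the changed group, N7 and C9.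

Either member's barrier starts from the separated molecules; the kind of energy and the medium stay the same throughout: electronic energy, in the gas phase; no lower barrier is named where the two lie within 1.0 kcal/mol; one set of geometries, from B3LYP-D3(BJ)/def2-SVP, serves both levels.

The barriers at M06-2X/def2-TZVP are 9.6 kcal/mol for the nitro member and 14.1 kcal/mol for the dimethylcarbamoyl member: the two lie 4.5 kcal/mol apart, and the nitro member has the lower barrier.

At ωB97M-V/def2-TZVP the barrier is 9.4 kcal/mol for the nitro member and 13.6 kcal/mol for the dimethylcarbamoyl member: the nitro member has the lower barrier, by 4.2 kcal/mol.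

From M06-2X/def2-TZVP to ωB97M-V/def2-TZVP the nitro member's barrier moves by -0.2 kcal/mol and the dimethylcarbamoyl member's by -0.5 kcal/mol; the gap, the dimethylcarbamoyl member's barrier less the nitro member's, goes from +4.5 kcal/mol to +4.2 kcal/mol: a move of 0.3 kcal/mol.

Over 131 counted pairs, made of 148 reactions of this class, the same change of level moves a barrier by 1.2 kcal/mol in the median and a pair's gap by 0.3 kcal/mol, sizes without sign; eight of ten gaps move by 0.6 kcal/mol or less; counted over the 109 pairs whose gap is called at M06-2X/def2-TZVP: the same order at ωB97M-V/def2-TZVP in 108, the other order in none, too close to call in 1; this pair is among those counted.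

If a further pair of this class is in question, carry the gap over from M06-2X/def2-TZVP to ωB97M-V/def2-TZVP unchanged and allow 0.6 kcal/mol, which covers eight cases of ten; against a gap's 0.3 kcal/mol, a barrier's own median move is 1.2 kcal/mol: twice as much or more; these numbers leave aside how near either level comes to the truth.

For this pair the gap's move is 0.3 kcal/mol: within the 0.6 kcal/mol that covers eight cases of ten; the nitro member has the lower barrier at M06-2X/def2-TZVP and at ωB97M-V/def2-TZVP alike: the order holds.

How often such an estimate holds was counted on some computed cases of the class; for further cases it may hold less often.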